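`O=[C:1]=[CH:8]F.Fc1cc(F)cc([CH:4]=[O:2])c1>>O=[C:1]1[C@@H:8](F)[C@H:4](c2cc(F)cc(F)c2)[O:2]1`

`O=[C:1]=[CH:8]Cl.Fc1cc(F)cc([CH:4]=[O:2])c1>>O=[C:1]1[C@H:8](Cl)[C@@H:4](c2cc(F)cc(F)c2)[O:2]1`

The pair shown is made of two reactions of a single class: each time, from left to right as drawn, a [2+2] cycloaddition of a ketene with a carbonyl compound to a beta-lactone.

One atom separates the two structures: the halogen on C8 of the ketene is fluorine in the fluoro member and chlorine in the chloro member. On the left-hand side of each reaction stand two molecules, that ketene and the same aryl aldehyde. In the ketene, C8 is double-bonded to C1, which carries a second double bond to its terminal oxygen. In the aldehyde, C4 is double-bonded to O2 and carries the difluorophenyl ring. On the right-hand side of each reaction stands one molecule, a beta-lactone with a four-membered ring. That ring runs from C1 through C8, C4 and O2 back to C1, with C1 as its carbonyl carbon. The bond changes are the same for both members. The right-hand side has two bonds that the left-hand side lacks: C8-C4 and C1-O2. No bond between these atoms is gone, but C8-C1 drops to a single bond and C4-O2 drops to a single bond. In both members the changed halogen sits directly on C8, an atom whose bonds change; on the right-hand side that places it on the ring carbon bonded to C1 and C4.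

Lower means more negative or less positive, and a lower member is named only where the two differ by more than 1.0 kcal/mol; only the level changes; the reaction energies stay electronic and in the gas phase; at neither level is a structure relaxed again: reactants and products stand as optimised at B3LYP-D3(BJ)/def2-SVP; a reaction energy is, for both members, the difference between the separate, relaxed molecules of the two sides, left-hand side subtracted from right-hand side.

For the reaction energy at B3LYP/def2-SVP the calculation returns -35.7 kcal/mol for the fluoro member and -28.2 kcal/mol for the chloro member, so that the fluoro member lies 7.5 kcal/mol lower.

At B3LYP-D3(BJ)/def2-SVP the reaction energy of the fluoro member is -40.0 kcal/mol and that of the chloro member -33.4 kcal/mol; the two differ by 6.6 kcal/mol, with the fluoro member the lower.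

The difference, the chloro member's reaction energy less the fluoro member's, is itself a reaction energy: that of a formal exchange, the chloro member's reaction run forwards and the fluoro member's run backwards.

Between B3LYP/def2-SVP and B3LYP-D3(BJ)/def2-SVP the shifts in reaction energy are -4.3 kcal/mol for the fluoro member, -5.2 kcal/mol for the chloro member; the difference was +7.5 kcal/mol and becomes +6.6 kcal/mol: a change of 0.9 kcal/mol.

For 461 counted pairs from 357 reactions of the class, by size, reaction energies shift by 5.4 kcal/mol in the median and differences change by 0.9 kcal/mol; eight in ten differences change by no more than 1.5 kcal/mol; for the 396 pairs that can be ranked at B3LYP/def2-SVP, the ranking at B3LYP-D3(BJ)/def2-SVP is the same in 379, reversed in none and too close to call in 17; this pair is one of the pairs counted for the class.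

In the case of one more pair from this class, the difference at B3LYP/def2-SVP serves as the estimate at B3LYP-D3(BJ)/def2-SVP, to within 1.5 kcal/mol eight times out of ten; of the 396 ranked pairs the ranking survives in 379; one reaction energy alone shifts by 5.4 kcal/mol in the median, at least double the 0.9 kcal/mol of a difference; the accuracy of either level is not what these counts test.

This pair's own difference changes by 0.9 kcal/mol between the two settings, within the rule's 1.5 kcal/mol; the ranking is the same both times: the fluoro member lies lower at B3LYP/def2-SVP and at B3LYP-D3(BJ)/def2-SVP.

How often such an estimate holds was counted on some computed cases of the class; for further cases it may hold less often.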